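`C[Si](C)(C)CC[c:6]1[n:5][n:2][n:7](C)[n:4]1`

Note to self, reading the drawing: a methyl group sits on N7, and on C6 sits a chain of two methylene groups ending at a silicon that carries three methyl groups, so a trimethylsilyl group. N2, N4 and N5 carry no group at all. The reactant is `Cn1nnc(CC[Si](C)(C)C)n1`. Its ring has five members, one carbon and four nitrogens. With labels it is `C[Si](C)(C)CC[c:6]1[n:5][n:2][n:7](C)[n:4]1`. Walking round the ring from the carbon gives C6, N5, N2, N7, N4 and back to C6. So N7, the nitrogen with the methyl group, has N2 on one side and N4 on the other, and C6 has N5 and N4 as its ring neighbours.

The whole step as drawn: `C[Si](C)(C)CC[c:6]1[n:5][n:2][n:7](C)[n:4]1>>C[Si](C)(C)CC[C:6]#[N+:4][N-:7]C.[N:2]#[N:5]`. C6-N5 breaks and N7-N2 breaks in the same step, which opens the ring at two places. The pair N2 and N5 leaves as a molecule of dinitrogen, `[N:2]#[N:5]`, with N2-N5 drawn as a triple bond. The atoms that stay make up the other product, `C[N-][N+]#CCC[Si](C)(C)C`, with labels `C[Si](C)(C)CC[C:6]#[N+:4][N-:7]C`. In it, C6-N4 is drawn as a triple bond, N4 carries the formal plus charge and N7 the formal minus charge. As drawn, no bond forms between atoms that were apart in the ring: every pair joined in the products was already a pair of ring neighbours.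

Where do the groups end up? The methyl group stays on N7, now the negatively charged end of the open chain C6, N4, N7. The silicon-bearing chain stays on C6, at the other end of that chain. The bonds inside both groups are drawn the same on both sides of the arrow. C6 now has two neighbours, N4 and the first methylene group of its chain.

For this reaction's class there is a card, counted over 39 reactions that we computed ourselves; as drawn, each is a loss of dinitrogen from a 2,5-disubstituted tetrazole to a nitrile imine, and each has a path that joins its two ends; all of them have an acceptor group, an alkyl group or a substituted alkyl group as their varied group. A barrier counts from the minimum at the reactant end of the path; all energies are electronic, at ωB97M-V/def2-TZVP//B3LYP-D3(BJ)/def2-SVP in the gas phase. Eight of ten barriers of the card lie between 45.7 kcal/mol and 52.9 kcal/mol; the median is 51.5 kcal/mol. As an estimate for a member left out, the median of the others has a mean absolute error of 2.3 kcal/mol; for 79% of the members it lies within two kcal/mol. The card's estimate for this reaction, made without it, comes to 51.4 kcal/mol. Its calculated barrier is 51.7 kcal/mol. That lies inside the span of the card's middle eight tenths. At 0.3 kcal/mol too low, the estimate's miss is smaller than the card's mean error of 2.3 kcal/mol. At the saddle point, C6-N5 measures 1.78 Å to 1.83 Å in eight of ten of the card's reactions, 1.81 Å by the card's estimate and 1.83 Å in the calculation; N7-N2 measures 2.13 Å to 2.26 Å in eight of ten of the card's reactions, 2.16 Å by the card's estimate and 2.10 Å in the calculation. As judged by how far its bonds have changed, the saddle point is late.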